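`CC[C@H](C)[C:6](C[C@H]1C2=COC(C)=CC2=CC(=O)[C@]1(C)O)=[O:3].[RuH:4]<-1<-2<-3<-4<-5<-6(<-[cH]7[c]5(C)[cH]4[c]3([cH]1[c]72C)C)[N](CC[NH2:5]6)S(c1ccc(cc1)C)(=O)=O`

The organic partner is a ketone, with C6 double-bonded to O3, and the drawing gives it no bond to ruthenium: it stands as a separate molecule beside the metal complex. On one side C6 carries a sec-butyl group; on the other, a methylene group leads to a fused pair of six-membered rings, one containing an oxygen, the other a second ketone and a tertiary alcohol. Here is the step: `CC[C@H](C)[C:6](C[C@H]1C2=COC(C)=CC2=CC(=O)[C@]1(C)O)=[O:3].[RuH:4]<-1<-2<-3<-4<-5<-6(<-[cH]7[c]5(C)[cH]4[c]3([cH]1[c]72C)C)[N](CC[NH2:5]6)S(c1ccc(cc1)C)(=O)=O>>CC[C@H](C)[C@H:6](C[C@H]1C2=COC(C)=CC2=CC(=O)[C@]1(C)O)[OH:3].[Ru:4]1<-2<-3<-4<-5<-6([NH:5]CC[N]1S(=O)(=O)c1ccc(cc1)C)<-[cH]1[c]2(C)[cH]6[c]5(C)[cH]3[c]41C`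

The drawing shows a transfer of two hydrogens, one from ruthenium and one from nitrogen, to a carbonyl group. Which atoms change partners? In the drawing C6-H4 and O3-H5 form while Ru4-H4 and N5-H5 break. The neural network potential OrbMol v2 yielded both energies and geometries. What sits on the metal? In the starting complex Ru4 bears mesitylene and a tosylated ethylenediamine. Ru4 also carries the hydride H4, and the ligand nitrogen N5 carries the proton H5.

The drawing leaves some things open. Do the partners stay together as one unit? How far has each hydrogen travelled at the top of the path? Do both hydrogens go in a single stage, or can the hydride go ahead alone? What does the passage cost?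

The two drawn molecules form one complex at the start and at the end. No bond lengths are given for the start and the end, as too few were checked. C6-H4 is 1.22 Å at the saddle point, and Ru4-H4 is 2.03 Å in the transition structure. O3-H5 stands at 1.44 Å at the saddle, while N5-H5 stands at 1.11 Å in the transition structure. At the transition state the hydride lies nearer to carbon than to the metal but still bridges both, and the proton is on the move. At the transition state O3-C6 measures 1.33 Å, and Ru4-N5 reads 2.11 Å at the saddle. The angle Ru4-H4-C6 is 149° at the transition state, and the angle N5-H5-O3 measures 164° in the transition state. A stop on the way, at an ion pair in which only the hydride has moved, is not ruled out by this method, and it would mean a second saddle point.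

OrbMol v2 approximates ωB97M-V/def2-TZVPD; a small network taught at this level on like steps corrected the electronic energies. Now for the energetics. Values are gas-phase electronic energy, measured from the starting form. The path runs over a saddle point 18.9 kcal/mol above the start. The start is one located arrangement of the partners, in one conformer, which need not be the lowest. Counted from the start, the final form is 1.4 kcal/mol higher. That leaves 17.5 kcal/mol for the reverse step. Zero-point energy is left out of the electronic energies, and a hydrogen moves in this step. The other steps of the cycle were not computed.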